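The case is the reaction `COc1ccc([C:4]2=[CH:7][CH2:8][S:1][CH:6]=[CH:2]2)cc1>>COc1ccc(/[C:4]([CH:7]=[CH2:8])=[CH:2]/[CH:6]=[S:1])cc1`. The six-membered ring carries one substituent, an aryl group on C4, and that aryl group bears a methoxy group para to its link with the ring. C4 is bonded to C7 and C2, and C7 stands between C4 and the saturated carbon C8. Sulfur S1 carries no substituent; its two ring neighbours are C8 and C6, and each of these bears hydrogen alone. The one bond that breaks is S1-C8. As drawn, C8-C7 rises to a double bond, C7-C4 drops to a single bond, C4-C2 rises to a double bond, C2-C6 drops to a single bond, and S1-C6 rises to a double bond. The step drawn here, read from left to right, is a six-electron ring opening of a 2H-thiopyran, in which the bond from sulfur to the saturated ring carbon breaks, to an open-chain thiocarbonyl compound with a cis middle double bond.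

The saddle point of this step and the minima on both sides were optimised at B3LYP-D3(BJ)/def2-SVP in the gas phase, and each other level here is a single point on those structures. How high is the barrier at the level of the geometry? What do the other levels give for this same saddle point? And where does the open-chain product stand at each of them?

What follows is electronic energy at B3LYP-D3(BJ)/def2-SVP in the gas phase wherever nothing else is named, with each barrier counted from the reactant at its lowest located minimum. For the ring opening, the calculation arrives at a barrier of 21.8 kcal/mol at B3LYP-D3(BJ)/def2-SVP in the gas phase, in electronic energy, above the reactant at its lowest located minimum. The first single point gives a barrier of 21.9 kcal/mol at B3LYP/def2-SVP//B3LYP-D3(BJ)/def2-SVP in the gas phase, in electronic energy, above the reactant at its lowest located minimum. A second one yields a barrier of 27.9 kcal/mol at M06-2X/6-31G(d)//B3LYP-D3(BJ)/def2-SVP in the gas phase, in electronic energy, above the reactant at its lowest located minimum. The third yields a barrier of 26.2 kcal/mol at PBE0-D3(BJ)/def2-SVP//B3LYP-D3(BJ)/def2-SVP in the gas phase, in electronic energy, above the reactant at its lowest located minimum.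

The other end of the path comes next. For the open-chain thiocarbonyl compound, the calculation finds a 13.4 kcal/mol reaction energy at B3LYP-D3(BJ)/def2-SVP in the gas phase, in electronic energy, between the reactant and the product, each at its lowest located minimum. The first single point gives a 12.1 kcal/mol reaction energy at B3LYP/def2-SVP//B3LYP-D3(BJ)/def2-SVP in the gas phase, in electronic energy, between the reactant and the product, each at its lowest located minimum. The second yields a 16.6 kcal/mol reaction energy at M06-2X/6-31G(d)//B3LYP-D3(BJ)/def2-SVP in the gas phase, in electronic energy, between the reactant and the product, each at its lowest located minimum. The third yields an 18.6 kcal/mol reaction energy at PBE0-D3(BJ)/def2-SVP//B3LYP-D3(BJ)/def2-SVP in the gas phase, in electronic energy, between the reactant and the product, each at its lowest located minimum.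

How far do the barriers at the other levels stand from the barrier at the level of the geometry? At B3LYP-D3(BJ)/def2-SVP, in electronic energy, the D3(BJ) dispersion term moves the barrier, counted from the reactant at its lowest located minimum, by 0.1 kcal/mol, which counts as about the same. Turning to the second single point, going from B3LYP-D3(BJ)/def2-SVP to M06-2X/6-31G(d)//B3LYP-D3(BJ)/def2-SVP, in electronic energy in the gas phase, raises the barrier, counted from the reactant at its lowest located minimum, by 6.1 kcal/mol. For the third, going from B3LYP-D3(BJ)/def2-SVP to PBE0-D3(BJ)/def2-SVP//B3LYP-D3(BJ)/def2-SVP, in electronic energy in the gas phase, raises the barrier, counted from the reactant at its lowest located minimum, by 4.4 kcal/mol.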